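Let us look first at what sits on the reacting atoms. On the board we have the diene `FC(F)(F)/[CH:8]=[CH:6]/[CH:1]=[CH2:2]`. Its end C2 is a bare methylene, and its other end C8 carries the trifluoromethyl group. Beside it we write the aldehyde `Fc1c(F)c(F)c(C[CH:4]=[O:3])c(F)c1F`. There C4 and O3 make the carbonyl, C4 bears one hydrogen and a methylene, and that methylene links C4 to a pentafluorophenyl ring.

Two ends meet two ends, and we can pair them in two ways. Here is the meta pairing, drawn as its exo member: `FC(F)(F)/[CH:8]=[CH:6]/[CH:1]=[CH2:2].Fc1c(F)c(F)c(C[CH:4]=[O:3])c(F)c1F>>Fc1c(F)c(F)c(C[C@@H:4]2[CH2:2][CH:1]=[CH:6][C@@H:8](C(F)(F)F)[O:3]2)c(F)c1F`. C2-C4 forms and C8-O3 forms. Here is the ortho pairing, also drawn as its exo member: `FC(F)(F)/[CH:8]=[CH:6]/[CH:1]=[CH2:2].Fc1c(F)c(F)c(C[CH:4]=[O:3])c(F)c1F>>Fc1c(F)c(F)c(C[C@H:4]2[C@H:8](C(F)(F)F)[CH:6]=[CH:1][CH2:2][O:3]2)c(F)c1F`. C8-C4 forms and C2-O3 forms. Each pairing comes as an exo and an endo path, and these two make identical bonds. In all four paths the reacting atoms form a ring of six atoms at the transition state. C4-O3, C1-C2 and C6-C8 drop to single bonds and C1-C6 rises to a double bond.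

What would one expect from the structures alone? The forecaster reasoned that C4 would be the electrophilic end of the aldehyde. It reasoned that C2 would be the diene terminus best able to donate electrons, because the trifluoromethyl group would pull density away from C8. The forecaster judged that pairing C4 with C2 and oxygen with C8 would be the natural polarization. It expected the ortho paths to pay an electronic price and to set the pentafluorobenzyl group directly beside the trifluoromethyl group. The forecaster reasoned that the endo ortho path would bring those two groups cis on adjacent carbons, and that the exo ortho path would keep them trans. The forecaster thought that the endo meta path would gain a mildly stabilizing contact between the fluorinated ring and the diene. The forecaster expected that the barriers would rise from the endo meta path through the exo meta and exo ortho paths to the endo ortho path.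

For the energies, here the level is ωB97M-V/def2-TZVP//B3LYP-D3(BJ)/def2-SVP in the gas phase, energies are told in electronic energy and a barrier is measured from the separated molecules, save where something else is named. As to the four barriers, the blind forecast that the barriers would rise in the order the endo meta path, the exo meta path, the exo ortho path and the endo ortho path does not hold: in rising order of the barrier in electronic energy above the separated molecules at ωB97M-V/def2-TZVP//B3LYP-D3(BJ)/def2-SVP in the gas phase: the endo ortho path, 23.2 kcal/mol; the endo meta path, 25.2 kcal/mol; the exo ortho path, 26.6 kcal/mol, and the exo meta path, 26.7 kcal/mol, about the same.

Let us put the two endo paths side by side, one shape with two pairings. The endo ortho path is favoured over the endo meta path, of the paths computed. In numbers, the barrier in electronic energy above the separated molecules at ωB97M-V/def2-TZVP//B3LYP-D3(BJ)/def2-SVP in the gas phase of the endo meta path lies 2.0 kcal/mol above that of the endo ortho path. Keeping the ortho pairing and changing the shape, the barrier in electronic energy above the separated molecules at ωB97M-V/def2-TZVP//B3LYP-D3(BJ)/def2-SVP in the gas phase of the endo ortho path lies 3.4 kcal/mol below that of the exo ortho path.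

One convention as we step inside the transition states: by bond order is meant the Wiberg bond order in the IAO basis, by charge the IAO charge, at B3LYP-D3(BJ)/def2-SVP. The transition state is central in all four paths. Across the exo paths, on average the two forming bonds stand at 42% of their change in bond order at the transition state of the exo meta path, and on average the two forming bonds stand at 43% of their change in bond order at the transition state of the exo ortho path. Across the endo paths, on average the two forming bonds stand at 43% of their change in bond order at the transition state of the endo meta path, and on average the two forming bonds stand at 44% of their change in bond order at the transition state of the endo ortho path. At the transition state of the exo ortho path, C2-O3 and C8-C4 are about equally far along. How evenly do the two new bonds share the work? In rising order of the synchronicity at the transition state: the endo meta path, 0.84, and the exo meta path, 0.89, about the same; the exo ortho path, 0.95, and the endo ortho path, 0.97, about the same.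

Now the charges. At the oxygen, in rising order of the charge on O3 at the transition state: the endo meta path, -0.44 e, and the exo meta path, -0.43 e, and the endo ortho path, -0.42 e, about the same; the exo ortho path, -0.39 e. Around the ring, the endo meta path carries a charge of -0.28 e on C2 at the transition state of the endo meta path, a charge of -0.05 e on C8 and a charge of 0.17 e on C4. The endo ortho path carries a charge of -0.23 e on C8 at the transition state of the endo ortho path, a charge of -0.11 e on C2 and a charge of 0.18 e on C4.

Last we turn to the two sides of the reaction. In rising order of the reaction energy in electronic energy between the separate, relaxed molecules of the two sides at ωB97M-V/def2-TZVP//B3LYP-D3(BJ)/def2-SVP in the gas phase: the exo meta path, -30.1 kcal/mol, and the endo meta path, -29.3 kcal/mol, about the same; the exo ortho path, -27.7 kcal/mol, and the endo ortho path, -27.3 kcal/mol, about the same. Does the reaction energy go along with the barrier here? Among the four paths, in two of the three pairs that differ in both, the lower barrier in electronic energy above the separated molecules at ωB97M-V/def2-TZVP//B3LYP-D3(BJ)/def2-SVP in the gas phase goes with the higher reaction energy between the separate, relaxed molecules of the two sides, in the other one with the lower: the two do not go one way together; in two further pairs the barrier differs though the reaction energy does not.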